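Two reactions are set side by side in this discussion: the first reaction, `C/[N:8]=[CH:4]\[N:5]=[C:10]=N>>[H]/N=[C:10]1\[N:5]2[N:8](C)[CH:4]12`, and the second reaction, `N/[C:12](C[CH:11]=O)=[N:9]\O>>N[C@@H:12]1C[C:11](=O)[N:9]1O`. Each is read from its drawing, atom by atom, up to the point where the calculation takes over.

The first reaction begins with an open chain built from carbon, nitrogen and hydrogen. A methyl group stands on N8. N8 carries a double bond to C4, and C4 bears a hydrogen and a single bond to N5. From N5 the chain runs through a cumulated pair of double bonds: one to C10, and one from C10 to a terminal nitrogen that carries a hydrogen. One end of the molecule is thus a carbodiimide and the other an imine, with N5 as the link between them. Four bonds change in the step. C4-C10 forms, and N5-N8 forms. C4-N8 drops to a single bond, and N5-C10 drops to a single bond. As drawn, C10 keeps its double bond to the terminal nitrogen, and every hydrogen stays on the atom that carries it: on the methyl group, on C4 and on the terminal nitrogen. The drawing ends in a fused skeleton. C4, N5 and C10 make one three-membered ring, C4, N5 and N8 make another, and the two rings share an edge. N5 starts with two neighbours, C4 and C10, and ends with three, N8 being the new one. N8 ends with three single bonds, to the methyl group, to C4 and to N5. At the transition state the reacting atoms form a ring of four atoms: C4, C10, N5 and N8. The calculation locates the saddle point between the open chain and the fused product.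

Each barrier is counted from the minimum at the reactant end of the path; all stand at ωB97M-V/def2-TZVP on geometries from B3LYP-D3(BJ)/def2-SVP in the gas phase. A frequency calculation at B3LYP-D3(BJ)/def2-SVP gives the zero-point and thermal terms; the temperature is 298.15 K. The first reaction's barrier in kcal/mol: electronic energy 86.4; with zero-point energy 85.4; enthalpy 84.5; free energy (harmonic, 1 atm) 87.0; free energy (low modes after Grimme, 1 M) 86.5.

The second reaction begins with an open chain whose atoms include oxygen. C12 carries an amino group and a double bond to N9, and N9 carries a hydroxyl group; that end of the molecule is an amidoxime. A methylene group links C12 to C11, the carbon of an aldehyde group, which bears its oxygen and H11. Here H11 changes its carbon: C11-H11 breaks and C12-H11 forms. C11-N9 forms, and C12-N9 drops to a single bond. The hydrogens of the amino group, the methylene group and the hydroxyl group keep their places. At the transition state the reacting atoms form a ring of four atoms: C11, H11, C12 and N9. The drawing ends in a four-membered ring made of C12, the methylene carbon, C11 and N9. C11 keeps its double bond to oxygen and is now the carbon of an amide carbonyl group, joined to N9. N9 ends with three neighbours: C12, C11 and the hydroxyl oxygen. C12 now bears four different groups: the amino group, the former H11, the methylene carbon and N9.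

The barrier of the second reaction, kind by kind, in kcal/mol: 82.8 (electronic energy), 80.0 (with zero-point energy), 79.3 (enthalpy), 81.5 (free energy, harmonic, 1 atm), 81.0 (free energy, low modes after Grimme, 1 M).

With the two drawings side by side, one or more of the bonds that form or break in the second reaction end at a hydrogen atom, in the first reaction none does; both start from one molecule and end as one; the two are paired because their electronic barriers lie within 5.0 kcal/mol, their heavy atoms within three, they share no molecule and are not of one class. Both drawings end in rings built from the atoms of an open chain. The rings themselves are unlike: the first reaction ends with two three-membered rings that share an edge, the second reaction with one four-membered ring. Two bonds form in each. In the first reaction the new bonds join carbon to carbon and nitrogen to nitrogen; in the second reaction they join carbon to nitrogen and carbon to hydrogen. Two carbon-nitrogen double bonds drop to single bonds in the first reaction, one in the second reaction. The end groups differ as well: a methyl group on the one chain, an amino group and a hydroxyl group on the other.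

Moving the standard state from 1 atm to 1 M leaves both free-energy barriers as they are: in each reaction one species goes in and one saddle point comes out. The low modes' treatment after Grimme moves the first reaction's barrier by -0.5 and the second's by -0.5 kcal/mol in the last step, apart from the standard state.

In electronic energy the first reaction's barrier is the higher by 3.6 kcal/mol, in free energy (low modes after Grimme, 1 M) by 5.5 kcal/mol: the gap has grown by 1.9 kcal/mol. Zero-point energy changes the first reaction's barrier less the second's by +1.8, the step to enthalpy by -0.2, the step to free energy by +0.3 and the last step by 0.0 kcal/mol; a plus raises the first reaction's barrier against the second's. The largest of the four parts is that of zero-point energy; among pairs of this kind (a hydrogen at the changing bonds in one reaction alone; both from one molecule to one) chosen as this one is, computed alike, in which one step leads at all, it is that step in 74 of every 100. Adding zero-point energy moves the second reaction's barrier by -2.8 and the first reaction's by -1.0 kcal/mol: the second reaction's step is the lower.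

The bond C11-H11, which breaks, sits at the end of the open chain, on the aldehyde carbon that also carries the carbonyl oxygen. Before anything changes the first reaction has five bonds to hydrogen as drawn, the second six. Above 2,500 cm-1 the first reaction has five modes in the reactant and five at the saddle point, the second six and five; in both the first count equals the number of bonds to hydrogen atoms; in the second reaction one bond to hydrogen breaks, C11-H11, and one such mode is missing at the saddle point; in the first reaction none breaks and none is missing. Of the two zero-point steps the modes above 2,500 cm-1 give -0.2 in the first reaction and -4.2 kcal/mol in the second, the lower in the second reaction; all other modes together give -0.8 in the first and +1.4 kcal/mol in the second. As in 79 of 100 pairs of this kind, the reaction with a hydrogen among the atoms whose bonds form or break has the lower zero-point step; this share is counted over all pairs of the kind, and asks only which zero-point step is the lower. Stretches of bonds to hydrogen make up the modes above 2,500 cm-1; the second reaction's saddle point has one such stretch fewer than the reactant, that of the bond to hydrogen that breaks, and that stretch's zero-point energy comes off the barrier; the modes above 2,500 cm-1 put 4.0 kcal/mol between the two zero-point steps, and all other modes together close 2.2 kcal/mol of that gap again.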